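`O=C(C(F)(F)F)[C@@H:9]1[CH2:3][C@@H:2]2[CH:4]=[CH:10][C@H:11]1[CH:1]=[CH:8]2>>O=C(C(F)(F)F)[CH:9]=[CH2:3].[cH:2]1[cH:4][cH:10][cH:11][cH:1][cH:8]1`

`C[C@@H:9]1[CH2:3][C@@H:2]2[CH:4]=[CH:10][C@H:11]1[CH:1]=[CH:8]2>>C[CH:9]=[CH2:3].[cH:2]1[cH:4][cH:10][cH:11][cH:1][cH:8]1`

The pair shown is made of two reactions of a single class: each time, from left to right as drawn, a retro-Diels-Alder loss of an alkene from a bicyclooctadiene to an arene.

The single change between the two structures is the group on C9: a trifluoroacetyl group in the trifluoroacetyl member, a methyl group in the methyl member. The left-hand side of each member is one molecule, a bicyclooctadiene with bridgeheads C2 and C11. Three bridges join these two atoms: a saturated bridge in which the methylene carbon C3 is bonded to C2 and C9 is bonded to C11, and two bridges that each hold a double bond, C4-C10 and C1-C8. The right-hand side is two molecules: benzene, with the ring atoms C2, C4, C10, C11, C1 and C8, and an alkene made of C9 and C3. The bonds C2-C3 and C11-C9 are gone on the right-hand side, and C9-C3 rises to a double bond. In the new arene ring, C2-C4, C2-C8, C10-C11 and C11-C1 gain double-bond character, and C4-C10 and C1-C8, drawn double on the left-hand side, are drawn as arene bonds. The changed group sits directly on C9, an atom whose bonds change, on both sides of the reaction. On the right-hand side it is a substituent of the alkene.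

Structures are not part of the comparison: reactants and products are those optimised at B3LYP-D3(BJ)/def2-SVP for both levels; both reaction energies are defined alike: the difference between the separate, relaxed molecules of the two sides, with the left-hand side subtracted; gas phase and electronic energy are common to the four reaction energies; lower means more negative or less positive, and a lower member is named only where the two differ by more than 1.0 kcal/mol.

At B3LYP-D3(BJ)/def2-SVP the reaction energy of the trifluoroacetyl member is -5.1 kcal/mol and that of the methyl member -6.5 kcal/mol: a difference of 1.4 kcal/mol, and the methyl member lies lower.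

At B3LYP-D3(BJ)/def2-TZVP, -12.2 kcal/mol is computed as the reaction energy of the trifluoroacetyl member, -12.5 kcal/mol as that of the methyl member: too close to call, the difference being 0.3 kcal/mol.

The difference, the methyl member's reaction energy less the trifluoroacetyl member's, is what a formal exchange would cost or give: the methyl member's reaction forwards together with the trifluoroacetyl member's backwards.

The shifts from B3LYP-D3(BJ)/def2-SVP to B3LYP-D3(BJ)/def2-TZVP are -7.1 kcal/mol (the trifluoroacetyl member) and -6.0 kcal/mol (the methyl member); the difference was -1.4 kcal/mol and becomes -0.3 kcal/mol: a change of 1.1 kcal/mol.

Within the class (130 counted pairs from 110 reactions), the median shift of a reaction energy is 6.1 kcal/mol in size, the median change of a difference 0.3 kcal/mol; eight in ten differences change by 0.8 kcal/mol or less; a lower member is named at B3LYP-D3(BJ)/def2-SVP in 70 pairs; at B3LYP-D3(BJ)/def2-TZVP that member stays lower in 58, gives way in none, and the call is too close in 12; the pairs counted for the class include this pair.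

In the case of one more pair from this class, the difference at B3LYP-D3(BJ)/def2-TZVP can be put equal to the one at B3LYP-D3(BJ)/def2-SVP, a rule that is off by 0.8 kcal/mol or less eight times out of ten; the ranking is kept in 58 of 70 ranked pairs; for a single reaction energy the median shift is 6.1 kcal/mol: at least twice a difference's 0.3 kcal/mol; the counts compare one setting with the other and give no verdict on either level.

The rule, applied to this pair, misses by 1.1 kcal/mol, outside the 0.8 kcal/mol allowed; the ranking that can be given at B3LYP-D3(BJ)/def2-SVP, with the methyl member lower, is too close to call at B3LYP-D3(BJ)/def2-TZVP.

How often such an estimate holds was counted on some computed cases of the class; for further cases it may hold less often.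

With the geometries unchanged, a better level, ωB97M-V/def2-TZVP, gives reaction energies of -0.7 kcal/mol for the trifluoroacetyl member and -1.9 kcal/mol for the methyl member.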